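Question: which bonds change in `C/[N:9]=[C:7](\C)[O:5][c:1]1cccc(C(=O)C(F)(F)F)c1>>C[N:9]([C:7](C)=[O:5])[c:1]1cccc(C(=O)C(F)(F)F)c1`, and what sits at the reacting atoms on each side?

C1-N9 has to form and C1-O5 has to break. As drawn, from left to right, this step is a Chapman rearrangement.

The reactant `C/[N:9]=[C:7](\C)[O:5][c:1]1cccc(C(=O)C(F)(F)F)c1` is an aryl imidate. Its carbon C7 carries three groups: a methyl group, O5 by a single bond and N9 by a double bond. N9 has one substituent beside C7, a methyl group. O5 links C7 to C1, a carbon of a benzene ring, and C1 bears no hydrogen. The ring has two substituents: O5 on C1, and a trifluoroacetyl group, which stands meta to C1, with one ring carbon between its point of attachment and C1. The ketone carbon of that group carries the trifluoromethyl group, and the carbonyl and the three carbon-fluorine bonds stand as drawn on both sides of the reaction. The atoms C1, O5, C7 and N9 form an open chain in the reactant, with O5 and C7 lying between C1 and N9. One molecule goes in, one molecule comes out, and neither structure carries a formal charge.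

The product is `C[C:7](=[O:5])[N:9](C)[c:1]1cccc(C(=O)C(F)(F)F)c1`, a tertiary amide. C1-N9 is the new bond, O5-C7 rises to a double bond and C7-N9 drops to a single bond. N9 now bears the aryl ring, the methyl group and C7, and O5 is a carbonyl oxygen with C7 as its one neighbour.

Gas phase, electronic energies, barriers from the reactant at its lowest located minimum; the geometries come from B3LYP-D3(BJ)/def2-SVP. From B3LYP/def2-SVP to B3LYP-D3(BJ)/def2-SVP this step's barrier goes from 38.7 kcal/mol to 38.9 kcal/mol: by +0.2 kcal/mol. For that change the class's median is -0.3 kcal/mol over 117 steps computed alike; eight of ten lie between -1.6 kcal/mol and +0.2 kcal/mol; this step lies at the upper edge of that span. Between B3LYP/def2-SVP and B3LYP-D3(BJ)/def2-SVP the class's median move is small, -0.3 kcal/mol: on a next step of this class computed alike it is the allowance that counts: 1.3 kcal/mol around the barrier at B3LYP/def2-SVP with the median added, as in eight of ten or more of these steps. For this step the sum is 38.4 kcal/mol and the barrier at B3LYP-D3(BJ)/def2-SVP 38.9 kcal/mol: 0.5 kcal/mol apart, within the allowance; with nothing added the two barriers lie 0.2 kcal/mol apart; this step is one of the 117 steps counted.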